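How far along its path does the saddle point of this step lie, and where does that place the step among the others of its class?

As drawn in `CO[C:6](C(=[OH+])[C:2](OC)=[CH2:5])=[CH2:9]>>CO[C+:6]1C(O)=[C:2](OC)[CH2:5][CH2:9]1`, one methoxy group sits on C6 and one on C2. The step drawn here, read from left to right, is a Nazarov cyclisation.

The reactant `[CH2:9]=[C:6](OC)C(=[OH+])[C:2](=[CH2:5])OC` is a cation built on a chain of five carbon atoms: C9, C6, an unlabelled central carbon, C2 and C5. The central carbon bears no hydrogen; it carries a protonated carbonyl oxygen, and the formal positive charge of the reactant is drawn on that oxygen. This carbon stands next to C6 and next to C2, the two carbons with the methoxy groups. The two ends of the chain, C9 and C5, are methylene carbons with two hydrogens each and no other substituent. C9 is doubly bonded to C6, and C5 is doubly bonded to C2. Read without its labels, the reactant has two alike arms: each runs from the central carbon to a carbon with a methoxy group and on to a methylene end.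

The product `COC1=C(O)[C+](OC)CC1` is again a cation, and it holds a ring of five carbon atoms.

Comparing the two drawings gives the changes at the labelled atoms. C9-C5 forms, joining the two methylene ends, and this new bond closes the ring. No bond breaks in the step as drawn. C9-C6 drops to a single bond, and C2-C5 drops to a single bond. C9 and C5 stand in the product as neighbouring ring methylene carbons, each still with its two hydrogens. The central carbon now carries a hydroxyl group and is doubly bonded to its ring neighbour C2, which still bears its methoxy group. C6 also still bears its methoxy group, and the formal positive charge is now drawn on C6, so the charge has passed from the oxygen to a ring carbon. The hydroxyl-bearing carbon thus lies in the ring between the two carbons with the methoxy groups, and the two methylene carbons lie on the opposite side of the ring.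

Energies are electronic, at B3LYP-D3(BJ)/def2-SVP in the gas phase, counted from the minimum at the reactant end of the path; how far a bond has come means the share made of its change in Wiberg bond order between the path's two ends. 8.8 kcal/mol is the barrier, -40.4 kcal/mol the reaction energy. The saddle point has C9-C5 at 2.42 Å (bond order 0.34). At the saddle point the forming bond has come 30% of its way; its class, 134 steps computed alike, has a median of 40%, with eight of ten from 33% to 50%: this step lies under the lower end of that span. Halved at the median of their reaction energies, -5.8 kcal/mol, these steps show a median of 36% at the saddle points of the half with the lower reaction energies and of 46% in the other half: in this class the bonds have come less far at the saddle points of the steps with the lower reaction energies; this step is of the half with the lower reaction energies. Over 154 classes computed alike the classes' saddle points lie at a median of 26% in the most downhill third of the classes, by their median reaction energies (-108.0 kcal/mol to -35.0 kcal/mol), of 39% in the middle third and of 51% in the third at the uphill end (-10.0 kcal/mol to +38.3 kcal/mol); this step's class, at -5.8 kcal/mol, stands in the last third; for related steps textbooks know this direction, the more downhill the earlier the saddle point, as the Hammond postulate. In this step's class the bonds have come within 10 points of the class's median in eight of ten or more of the steps: so much to allow for on a next step of the class; less far the lower that next step's reaction energy.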